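The question is how high the barrier of the step `C[C:2]#[N+:3][N-:5]c1ccccc1.C[C:9]#[CH:1]>>C[c:2]1[n:3][n:5](-c2ccccc2)[cH:1][c:9]1C` lies and what its transition state looks like. The forecaster could see the structures, the bonds that change, the level of theory and the medium, and it could see no number of the calculation. The drawing offers atoms, groups and formal charges, and it offers neither an energy nor a distance.

As drawn, from left to right, this step is a 1,3-dipolar cycloaddition of a nitrile imine to an alkyne.

Partner A is `C[C:2]#[N+:3][N-:5]c1ccccc1`, which bears C2, N3 and N5, and partner B is `[CH:1]#[C:9]C`, which bears C1 and C9. In partner A the chain runs from C2 through N3 to N5, with a triple bond drawn between C2 and N3, a formal positive charge on N3 and a formal negative charge on N5. C2 carries a methyl group and N5 carries a phenyl ring. In partner B a triple bond joins C9 to C1, and C9 carries a methyl group while C1 carries a hydrogen. Two bonds form, C2-C9 and N5-C1. The product, `Cc1cn(-c2ccccc2)nc1C`, holds a five-membered ring with two adjacent nitrogen atoms.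

The forecaster thought partner A a reactive dipole. It reasoned that the alkyne would be a poor partner for that dipole. The methyl group on C9 would add resistance at the carbon that must bond to C2. The phenyl ring on N5 was thought to slow the step moderately. From these points the forecaster inferred a value for the barrier above the complex of the two partners.

The two lengths were expected to come from the groups at each end. The forecaster expected the methyl groups on C2 and C9 to keep those two atoms apart at the transition state. N5 should come closer to the unsubstituted end C1. The forecaster concluded that the two forming bonds would be alike in length, with C2-C9 slightly the longer. For the look of the transition state, both forming bonds were expected to stay distant from their final ring values. The forecaster reasoned that forming the ring would release much energy, and it concluded that the transition state would be early.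

The calculation now takes over, and the energy is the place to begin. Here the level is ωB97M-V/def2-TZVP//B3LYP-D3(BJ)/def2-SVP in the gas phase, energies are told in electronic energy and a barrier is measured from the complex of the two partners, save where something else is named. For this step the calculation gives a 12.9 kcal/mol barrier above the complex of the two partners, in electronic energy at ωB97M-V/def2-TZVP//B3LYP-D3(BJ)/def2-SVP in the gas phase. The blind forecast of 13.0 kcal/mol for the barrier in electronic energy above the complex of the two partners at ωB97M-V/def2-TZVP//B3LYP-D3(BJ)/def2-SVP in the gas phase proved 0.1 kcal/mol too high, which counts as a hit. The step as a whole carries a reaction energy that comes to -103.8 kcal/mol between the minima at the two ends of the path, in electronic energy at ωB97M-V/def2-TZVP//B3LYP-D3(BJ)/def2-SVP in the gas phase.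

Next comes the geometry, beginning with the new carbon-carbon bond. The optimised saddle point has C2-C9 measuring 2.33 Å at the transition state. The forecast of 2.25 Å for C2-C9 proved 0.08 Å too short, which counts as a hit. The finished ring has C2-C9 measuring 1.43 Å at the product end of the path.

The new carbon-nitrogen bond is the other distance to read. The same structure shows N5-C1 measuring 2.42 Å at the transition state. The forecast of 2.20 Å for N5-C1 proved 0.22 Å too short. The guess that C2-C9 would be slightly the longer forming bond did not hold, as N5-C1 is the longer at the transition state. In the finished ring stands N5-C1 measuring 1.37 Å at the product end of the path.

What remains is the electronic state of the reacting atoms and bonds. By bond order is meant the Wiberg bond order in the IAO basis, by charge the IAO charge, at B3LYP-D3(BJ)/def2-SVP. Of the two bonds drawn triple in the partners, the computed structure has a bond order of 2.11 for C2-N3 at the transition state and a bond order of 2.63 for C9-C1. Along the path the calculation has C2 with a charge of -0.01 e at the reactant end of the path and then C2 with a charge of 0.06 e at the transition state. Its partner atom on the alkyne shows C9 with a charge of -0.02 e at the reactant end of the path and then C9 with a charge of -0.06 e at the transition state. The nitrogen end of the dipole has N5 with a charge of -0.26 e at the reactant end of the path and then N5 with a charge of -0.21 e at the transition state. The remaining alkyne carbon shows C1 with a charge of -0.24 e at the reactant end of the path and then C1 with a charge of -0.21 e at the transition state.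

The forming bonds themselves come last. The bond order of C2-C9 at the transition state, 0.22, and that of N5-C1, 0.18, are about the same. C2-C9 has made 18% of its change in bond order at the transition state, and N5-C1 has made 15% of its change in bond order. The two forming bonds have made 16% of their change in bond order on average. At the transition state, C2-C9 and N5-C1 are about equally far along. Along the path the bonds change in one stage. The blind forecast that the transition state would be early holds: the transition state is early.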